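Start with the groups on the reacting atoms, and read them off the reaction as drawn: `CCC[C:7]#[N+:6][S-:8].c1cc([C:5]#[CH:4])ccn1>>CCC[c:7]1[n:6][s:8][c:5](-c2ccncc2)[cH:4]1`. As drawn, from left to right, this step is a 1,3-dipolar cycloaddition of a nitrile sulfide to an alkyne. What sits where on the left? You have two molecules there. In the nitrile sulfide, C7 carries a propyl chain and has a triple bond to N6, and N6 is bonded to S8, with a formal plus charge on N6 and a formal minus charge on S8. In the alkyne, C5 carries a pyridine ring, attached para to the ring nitrogen, and C4 carries a hydrogen. What do you find on the right? You find one neutral molecule, an isothiazole with a pyridine ring on it. Its new ring has five members: three carbons, one nitrogen and one sulfur. Which bonds are new? Two bonds form: C7-C4 joins the propyl-bearing carbon to the hydrogen-bearing carbon, and S8-C5 joins the sulfur to the carbon bearing the pyridine ring. Which bonds are gone? None is drawn as breaking. C7-N6 and C4-C5, each triple on the left, are ring bonds on the right. And the formal charges? On the right, N6 and S8 carry none.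

All energies are electronic energies in the gas phase; both levels are run on one set of geometries, from B3LYP-D3(BJ)/def2-SVP; reaction energies are differences between the separate, relaxed molecules of the two sides. The reaction energy of this step is -78.6 kcal/mol at M06-2X/def2-TZVP, -85.0 kcal/mol at ωB97M-V/def2-TZVP: a shift of -6.4 kcal/mol. In this class, with 396 steps counted, the shift has its median at -6.8 kcal/mol; -7.8 kcal/mol to -5.9 kcal/mol holds eight of ten; this step is among those counted and lies inside that span. For a further step of this class, take 6.8 kcal/mol off the value at M06-2X/def2-TZVP, and the result estimates that step's reaction energy at ωB97M-V/def2-TZVP, usually to within 1.0 kcal/mol, as far as that span reaches from the median; it is the shift's spread that the margin measures: how near either level comes to the true value is another matter. On this step: -78.6 kcal/mol less 6.8 kcal/mol gives -85.4 kcal/mol, against -85.0 kcal/mol at ωB97M-V/def2-TZVP; the difference, 0.4 kcal/mol, is inside the margin.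

How often such an estimate holds was counted on some computed cases of the class; for further cases it may hold less often.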